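The forecaster could see the two drawn molecules, the product, the bonds that change and the endo label of the path; it could see no energy, no distance and no bond order. The whole step is `Br[c:6]1o[cH:1][cH:8][cH:7]1.O=C1C=C(F)C(=O)[CH:5]=[CH:9]1>>O=C1C=C(F)C(=O)[C@H:5]2[C@:6]3(Br)O[C@@H:1]([CH:8]=[CH:7]3)[C@@H:9]12`. In the naming used below, partner A is `Br[c:6]1[cH:7][cH:8][cH:1]o1`, which bears C1, C6, C7 and C8, and partner B is `O=C1[CH:9]=[CH:5]C(=O)C(F)=C1`, which bears C5 and C9. Partner A is a five-membered ring of four carbons and one oxygen, with the bromine on C6 and a hydrogen on C1. Partner B is a six-membered ring with two carbonyl groups and a fluorine on the ring double bond that stays out of the reaction. C6-C5 forms and C1-C9 forms, so the oxygen ends up as a bridge between C6 and C1 in the product. In the drawn structures C5-C9, C1-C8 and C6-C7 drop to single bonds, and C7-C8 rises to a double bond.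

The forecaster reasoned that the two carbonyl groups and the fluorine would make partner B a strong taker of electrons. It expected electron flow from partner A to partner B to carry the reaction. The forecaster thought that partner A would be a reluctant diene, since the stabilisation of its cyclic conjugation would have to be given up. Weighing the two against each other, it guessed a barrier of middling height. For the geometry, the forecaster argued that the bromine should pull electron density from C6 and should also take up room there. It therefore expected the terminus C1 to approach C9 more freely, and it expected C6-C5 to be the longer of the two forming bonds at the saddle point. The forecaster assumed that the reaction would release only a limited amount of energy. From that it concluded that the saddle point should lie neither close to the reactants nor close to the product.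

The geometry comes up before any energy. At the optimised saddle point the reacting atoms close a ring of six atoms, and the path has a single stage. On the brominated side the structure has a C6-C5 distance of 2.21 Å at the transition state. The forecast of 2.50 Å for C6-C5 was 0.29 Å too long. On the hydrogen-bearing side it has a C1-C9 distance of 1.96 Å. For this second contact, the forecast of 2.15 Å for C1-C9 was 0.19 Å too long. The vibration that carries the system across the saddle point has a single imaginary frequency of 510i cm-1.

How far the electrons have reorganised is a question for bond orders, and here bond orders are Wiberg bond orders in the IAO basis and charges are IAO charges, at B3LYP-D3(BJ)/def2-SVP. By this count C6-C5 has covered 39% of the way to its product bond order at the transition state, and C1-C9 has covered 56% of the way to its product bond order. The calculation also finds that on average the two forming bonds stand at 48% of their change in bond order. As to where the saddle point lies along the path, the blind forecast that the transition state would be central holds: this is a central transition state. The charge that has passed between the molecules is counted in the same scheme: partner A has given up 0.21 e of charge at the transition state.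

What remains is the height of the saddle point. For the energies, what follows is electronic energy at ωB97M-V/def2-TZVP on geometries from B3LYP-D3(BJ)/def2-SVP in the gas phase wherever nothing else is named, with each barrier counted from the separated molecules. Splitting the barrier into its parts, the analysis assigns 25.1 kcal/mol of electronic energy to distort partner A into its transition-state shape at B3LYP-D3(BJ)/def2-SVP in the gas phase. The other molecule needs 13.8 kcal/mol of electronic energy to distort partner B into its transition-state shape at B3LYP-D3(BJ)/def2-SVP in the gas phase. Against these costs stands an electronic interaction energy of -27.9 kcal/mol between the two distorted partners at the transition state at B3LYP-D3(BJ)/def2-SVP in the gas phase. The product side is reached with a reaction energy in electronic energy between the separate, relaxed molecules of the two sides at ωB97M-V/def2-TZVP//B3LYP-D3(BJ)/def2-SVP in the gas phase that comes to -13.8 kcal/mol. The climb itself depends on the functional chosen: on the geometries optimised at B3LYP-D3(BJ)/def2-SVP, the saddle point's and those of the minima on both sides, the barrier in electronic energy above the separated molecules in the gas phase comes to 11.1 kcal/mol at B3LYP-D3(BJ)/def2-SVP, 21.9 kcal/mol at B3LYP/6-31G(d), 9.8 kcal/mol at PBE0-D3(BJ)/def2-TZVP, 12.7 kcal/mol at ωB97X-D/def2-SVP and 13.9 kcal/mol at ωB97M-V/def2-TZVP. The blind forecast of 17.5 kcal/mol for the barrier in electronic energy above the separated molecules at ωB97M-V/def2-TZVP//B3LYP-D3(BJ)/def2-SVP in the gas phase was 3.6 kcal/mol too high.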